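I look at the drawing. In `FC(F)c1cc[c:6]([O:7]/[CH:5]=[N:3]/c2ccccc2)cc1` the ring carbon C6 carries O7. O7 is bound to C5, C5 carries one hydrogen and a double bond to N3, and N3 carries a plain phenyl ring. The product is `[O:7]=[CH:5][N:3](c1ccccc1)[c:6]1ccc(C(F)F)cc1`. The ring with C6 moves from O7 to N3. C6-N3 forms. C6-O7 breaks. O7-C5 rises to a double bond. C5-N3 drops to a single bond.

Now the one change. The second member, `[CH:5](=[N:3]\c1ccccc1)/[O:7][c:6]1ccccc1`, has hydrogen where the first has the difluoromethyl group. That group stands para to C6, on the ring that migrates. It sits on no reacting atom and on no neighbour of one.

What should that group do? The forecaster reasoned that N3 would attack C6 with negative charge building on the migrating ring. It reasoned that the difluoromethyl group should steady that charge. The forecaster mistakenly reasoned that the oxygen should also become a better leaving group, though the group that leaves C6 is the same in both members. The forecaster expected the difluoromethyl member to have the lower barrier. The forecaster also guessed how wide the gap between the two barriers would be.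

Barriers are counted from the reactant at its lowest located minimum; unless something else is named they are given in electronic energy, in the gas phase, at ωB97M-V/def2-TZVP//B3LYP-D3(BJ)/def2-SVP. On the direction of the effect, the blind forecast that the difluoromethyl member would have the lower barrier holds: the barrier in electronic energy above the reactant at its lowest located minimum at ωB97M-V/def2-TZVP//B3LYP-D3(BJ)/def2-SVP in the gas phase for the hydrogen member, 45.0 kcal/mol, is higher than that for the difluoromethyl member, 42.8 kcal/mol. In the calculation, the barrier in electronic energy above the reactant at its lowest located minimum at ωB97M-V/def2-TZVP//B3LYP-D3(BJ)/def2-SVP in the gas phase of the difluoromethyl member lies 2.2 kcal/mol below that of the hydrogen member. The blind forecast of 2.5 kcal/mol for the gap by which the difluoromethyl member would lie below the other, both barriers taken in electronic energy above the reactant at its lowest located minimum at ωB97M-V/def2-TZVP//B3LYP-D3(BJ)/def2-SVP in the gas phase, came out 0.3 kcal/mol too large, which counts as a hit.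

Now I go to the saddle point of each member. I need one convention here. By bond order is meant the Wiberg bond order in the IAO basis, by charge the IAO charge, at B3LYP-D3(BJ)/def2-SVP. Where does each transition state sit on the path? The transition state is central in both members. I take the hydrogen member alone for a moment. C6-O7 and C6-N3 are about equally far along at the transition state of the hydrogen member.

Next I take the two bonds at C6 one at a time. I start with C6-O7, the bond that leaves the ring carbon. C6-O7 at the transition state of the hydrogen member, 1.81 Å, is longer than that bond at the transition state of the difluoromethyl member, 1.74 Å. Then comes C6-N3, the bond that joins the ring carbon to nitrogen. C6-N3 at the transition state of the difluoromethyl member, 1.86 Å, is shorter than that bond at the transition state of the hydrogen member, 1.92 Å.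

Nitrogen is the atom arriving at C6, and I check what it carries. The calculation places -0.21 e on N3 at the transition state of the difluoromethyl member and -0.23 e on N3 at the transition state of the hydrogen member. The ring carbon and the oxygen come up now. The two members are about the same in the charge on C6 and the charge on O7, all at the transition state.

Where does the step end? The reaction energy in electronic energy between the separate, relaxed molecules of the two sides at ωB97M-V/def2-TZVP//B3LYP-D3(BJ)/def2-SVP in the gas phase for the hydrogen member, -17.8 kcal/mol, and that for the difluoromethyl member, -17.9 kcal/mol, are about the same.

Does the C6-N3 distance at the transition state go along with the barrier here?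

In this pair the lower barrier in electronic energy above the reactant at its lowest located minimum at ωB97M-V/def2-TZVP//B3LYP-D3(BJ)/def2-SVP in the gas phase goes with the shorter C6-N3 distance at the transition state.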